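The reacting atoms of `[H]/[N:8]=[C:1](\C)[N:4](N)[CH:2](C)C>>C/[C:1]([NH:8][CH:2](C)C)=[N:4]\N` carry a methyl group on C1, an amino group on N4, two methyl groups and a hydrogen on C2, and a hydrogen on N8. The class of this step gathers steps that start from one molecule, drawn from two public data sets and recomputed alike, in each of which, as here, a carbon-nitrogen bond forms, a carbon-nitrogen bond breaks, a carbon-nitrogen single bond becomes a double bond and a carbon-nitrogen double bond becomes a single bond. Membership goes by the changing bonds and by which of them share an atom, not by what else the molecule bears; the largest member has 9 non-hydrogen atoms. The reactant is an amidine in which C1 carries a double bond to N8 and a single bond to N4. N8 is an imine nitrogen with one hydrogen. N4 has three single bonds: to C1, to the nitrogen of the amino group and to C2, the carbon of an isopropyl group that bears the two methyl groups. The isopropyl group migrates from N4 to N8 within the one molecule. C2-N4 breaks and C2-N8 forms. N4-C1 rises to a double bond and C1-N8 drops to a single bond. At the saddle point the reacting atoms C2, N4, C1 and N8 form a ring of four atoms. In the product N8 bears the isopropyl group, its hydrogen and C1, and N4 is a two-coordinate nitrogen between C1 and the amino group. Gas phase, electronic energies, barriers from the minimum at the reactant end of the path; the geometries come from B3LYP-D3(BJ)/def2-SVP. Between B3LYP-D3(BJ)/def2-SVP and ωB97M-V/def2-TZVP this step's barrier moves by +4.8 kcal/mol: from 67.6 kcal/mol to 72.4 kcal/mol. For that change the class's median is -0.6 kcal/mol over 83 steps computed alike; eight of ten lie between -2.2 kcal/mol and +4.5 kcal/mol; this step lies over the upper end of that span. Here the allowance outweighs the class's median move, -0.6 kcal/mol; take the barrier at B3LYP-D3(BJ)/def2-SVP of a next step computed alike and add the median of its class; the barrier at ωB97M-V/def2-TZVP should lie within 5.1 kcal/mol of that: of the steps counted, eight of ten or more bear that out. This step's own barriers, 67.6 kcal/mol at B3LYP-D3(BJ)/def2-SVP and 72.4 kcal/mol at ωB97M-V/def2-TZVP, differ by 4.8 kcal/mol; the class's median added gives a sum of 67.0 kcal/mol, 5.4 kcal/mol away: outside the allowance; for this one step adding the median widens the miss. This step belongs to the 83 steps counted.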